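As drawn, the first reactant `C[N:3]=[CH2:6]` is an imine: N3 carries a methyl group and is doubly bonded to the methylene carbon C6. The second reactant `C=C[N:7]([C:9]#N)[CH3:5]` has three groups on N7: a vinyl group, a cyano group attached through C9, and a methyl group whose carbon is C5 and one of whose hydrogens is H5. The products are `C=C[N:7]=[CH2:5]` and `C[N:3]([C:9]#N)[CH3:6]`. Comparing the two sides gives the bonds that must change. C6-H5 forms and N3-C9 forms. H5-C5 breaks and C9-N7 breaks. C5-N7 rises to a double bond, and C6-N3 drops to a single bond. The cyano group thus passes from one nitrogen to the other while a hydrogen passes from one carbon to the other, and the reacting atoms form a ring of six atoms at the transition state.

What would one anticipate from these structures alone? The forecaster reasoned that N3 would attack the cyano carbon C9 at the outset, and that C9-N7 would loosen in response. It thought that the vinyl group on N7 would help to share the electron density left there by the departing cyano group. The forecaster argued that H5 would move toward C6 only once N7 had recovered its lone pair, so the hydrogen shift should be the trailing event. The path was therefore expected to run in two stages across one saddle point, with C9-N7 changing before C6-H5. The forecaster judged that moving a cyano group and cleaving a bond to hydrogen in one event, with charge separation in a nonpolar medium, should be costly. The saddle point should lie midway, the forecaster reasoned, since making and breaking would both be under way and neither complete.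

Two conventions are needed to follow the path. On energies, barriers are counted from the complex of the two partners; unless something else is named they are given in electronic energy, in the gas phase, at B3LYP-D3(BJ)/def2-SVP. On the electronic descriptors, charges are IAO charges and bond orders are Wiberg bond orders in the IAO basis.

At the reactant end, the things to look at are the distance between N3 and C9 and the state of the methyl group on N7. 2% into the stretch of the path in which the bonds change, the electronic energy at B3LYP-D3(BJ)/def2-SVP in the gas phase stands at 22.6 kcal/mol above the complex of the two partners; C6-H5 is 2.43 Å long (bond order 0.00), N3-C9 is 2.05 Å long (0.19), H5-C5 is 1.10 Å long (0.94), C9-N7 is 1.36 Å long (1.10).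

The next question is how the two bonds to H5 behave relative to one another. In the calculation, along the path H5-C5 and C6-H5 change together. The other pair, the two bonds to C9, has its own answer: along the path N3-C9 changes before C9-N7.

Where the top lies comes next: the transition state comes at 52% of the stretch of the path in which the bonds change. On its character, the blind forecast that the transition state would be central holds: judged by how far the bond changes have come, the transition state is central.

The height of that top is a barrier of 62.9 kcal/mol in electronic energy above the complex of the two partners at B3LYP-D3(BJ)/def2-SVP in the gas phase. Single-point refinement on the same geometry yields a barrier of 71.3 kcal/mol in electronic energy above the complex of the two partners at ωB97M-V/def2-TZVP//B3LYP-D3(BJ)/def2-SVP in the gas phase. The blind forecast of 37.0 kcal/mol for the barrier in electronic energy above the complex of the two partners at B3LYP-D3(BJ)/def2-SVP in the gas phase was 25.9 kcal/mol too low.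

Beyond the saddle point, the place of H5 and the remaining link between C9 and N7 deserve attention. 76% into the stretch of the path in which the bonds change, the electronic energy at B3LYP-D3(BJ)/def2-SVP in the gas phase stands at 43.8 kcal/mol above the complex of the two partners; C6-H5 is 1.10 Å long (bond order 0.91), N3-C9 is 1.40 Å long (1.05), H5-C5 is 2.14 Å long (0.02), C9-N7 is 1.76 Å long (0.42).

Two matters of timing remain. Regarding the shape of the path, the blind forecast that the path would run in two stages does not hold: along the path the bonds change in one stage. The forecast that C9-N7 would change before C6-H5 along the path has the numbers leaning against it: beyond the saddle point they put C6-H5 ahead, though not by enough on every measure for a firm call.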